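`FC(F)(F)C[C:6](CC(F)(F)F)=[O+:5][O-:9].[OH2:2]`

Which of C6-O2, O9-H2 and O2-H2 have to be made, and which broken, in `FC(F)(F)C[C:6](CC(F)(F)F)=[O+:5][O-:9].[OH2:2]>>FC(F)(F)C[C:6](CC(F)(F)F)([O:5][OH:9])[OH:2]`?

As drawn, from left to right, this step is an addition of the O-H bond of a single water or alcohol molecule across a carbonyl oxide, computed in the gas phase.

C6-O2 and O9-H2 are the new bonds on the product side, and O2-H2 is gone. H2 passes from O2 to O9. C6-O5 drops to a single bond.

What are the two molecules on the left? One is the carbonyl oxide: C6 is double-bonded to O5, O5 bears a formal positive charge, and O9, bonded to O5, is a terminal oxygen with a formal negative charge. The other is water, in which O2 carries H2 and a second hydrogen.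

What sits at C6 besides its oxygen? Two identical groups, each a methylene carbon joined to a trifluoromethyl group.

What stands on the right? A single molecule with no formal charges, in which C6 has four single bonds: to the two methylene carbons, to O2 and to O5. O2, with its remaining hydrogen, is a hydroxy group. O5, O9 and H2 make up a hydroperoxy group.

A reaction energy is the difference between the separate, relaxed molecules of the two sides; the energies are electronic, in the gas phase; one set of geometries, optimised at B3LYP-D3(BJ)/def2-SVP, serves both levels.

From B3LYP-D3(BJ)/def2-SVP to B3LYP-D3(BJ)/def2-TZVP this step's reaction energy goes from -49.6 kcal/mol to -38.8 kcal/mol, a shift of +10.8 kcal/mol.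

Among the 95 steps counted for this class, the median shift is +8.8 kcal/mol and eight of ten fall between +6.6 kcal/mol and +10.3 kcal/mol; this step is among those counted and lies over that span.

For a further step in this class, the estimate of the reaction energy at B3LYP-D3(BJ)/def2-TZVP is the value at B3LYP-D3(BJ)/def2-SVP plus 8.8 kcal/mol; 2.2 kcal/mol is the margin, as far as that span reaches from the median; the margin is on the shift between the two levels alone, not on how accurate either level is.

For this step the rule yields -49.6 kcal/mol plus 8.8 kcal/mol, that is -40.8 kcal/mol, where B3LYP-D3(BJ)/def2-TZVP gives -38.8 kcal/mol, a gap of 2.0 kcal/mol, inside the margin; since the margin is the span's longer side, a step beyond the end nearer the median can still lie inside it. B3LYP-D3(BJ)/def2-TZVP puts this step's reaction energy too high: on the same geometries ωB97M-V/def2-TZVP gives -47.0 kcal/mol.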